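Which groups sit on and next to the reacting atoms in `CC[C:1](C(=[OH+])/[CH:4]=[CH:6]/C)=[CH2:5]>>CC[C+:1]1C(O)=[CH:4][C@H:6](C)[CH2:5]1`? The step drawn here, read from left to right, is a Nazarov cyclisation.

C1 carries an ethyl group and is double-bonded to C5, a methylene end with two hydrogens. C6 carries a methyl group and one hydrogen and is double-bonded to C4, which carries one hydrogen. C1 and C4 are both bonded to one further carbon, unlabelled, and that carbon carries the oxygen.

Where does the formal charge stand in the reactant? It stands on the oxygen, which is double-bonded to the unlabelled carbon and carries a hydrogen. The reactant is an open chain and holds no ring.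

Which bonds change, and between which atoms? The chain runs C5, C1, the unlabelled carbon, C4, C6, and its two ends are joined: C5-C6 forms. C5-C1 drops to a single bond, and C4-C6 drops to a single bond. No bond breaks.

What is new in the product? C5-C6 closes a five-membered ring of carbon atoms, made up of C1, C5, C6, C4 and the unlabelled carbon. The formal positive charge now stands on C1, which keeps its ethyl group. C5 is a ring methylene, and C6, with its methyl group and hydrogen, is a stereocentre as drawn. The oxygen is a neutral hydroxyl group, and its carbon is double-bonded to C4.

Gas phase, electronic energies, barriers from the reactant at its lowest located minimum; the geometries come from B3LYP-D3(BJ)/def2-SVP. At B3LYP-D3(BJ)/def2-SVP this step's barrier is 16.6 kcal/mol, at ωB97M-V/def2-TZVP 15.8 kcal/mol: a move by -0.8 kcal/mol. Its class, 130 steps computed alike, has a median of -1.2 kcal/mol for that change, with eight of ten from -3.5 kcal/mol to +0.6 kcal/mol: this step lies inside that span. Add the class's median to a barrier at B3LYP-D3(BJ)/def2-SVP: in eight of ten or more of these steps the sum lay within 2.3 kcal/mol of the barrier at ωB97M-V/def2-TZVP; on a next step of the class allow for as much. This step's own sum, 15.4 kcal/mol, misses its barrier at ωB97M-V/def2-TZVP by 0.4 kcal/mol: within the allowance; taken as it is, the barrier at B3LYP-D3(BJ)/def2-SVP misses that at ωB97M-V/def2-TZVP by 0.8 kcal/mol; this step is itself among the 130 steps counted.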